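The bonds to be made in `COC(=O)[C:7](C)=[N+:2]=[N-:6].C/[N:9]=[CH:4]/CC(F)F>>COC(=O)[C@:7]1(C)[N:2]=[N:6][N:9](C)[C@@H:4]1CC(F)F` are C7-C4 and N6-N9. As drawn, from left to right, this step is a 1,3-dipolar cycloaddition of a diazo compound to an imine. Partner A is `COC(=O)[C:7](C)=[N+:2]=[N-:6]`, which bears N2, N6 and C7, and partner B is `C/[N:9]=[CH:4]/CC(F)F`, which bears C4 and N9. In the drawn structures, C7-N2 drops to a single bond and C4-N9 drops to a single bond, whereas N2-N6 is drawn double on both sides. Partner A carries a formal positive charge on N2 and a formal negative charge on N6, and the product carries neither. C7 bears a methyl group and the ester group, C4 bears a hydrogen and a difluoroethyl chain, and N9 bears a methyl group. The new ring of the product holds five atoms: C7, N2, N6, N9 and C4.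

How long are the two new bonds at the saddle point, and how far has each come? The optimised structure has C7-C4 at 2.08 Å and N6-N9 at 2.07 Å at the transition state. Beside these stand C7-C4 at 1.56 Å at the product end of the path and N6-N9 at 1.36 Å. For the electronic structure, by bond order is meant the Wiberg bond order in the IAO basis, by charge the IAO charge, at B3LYP-D3(BJ)/def2-SVP. The bond order of C7-C4 at the transition state, 0.46, is larger than that of N6-N9, 0.38. C7-C4 has made 48% of its change in bond order at the transition state, and N6-N9 has made 33% of its change in bond order. The two forming bonds have made 41% of their change in bond order on average, and the transition state is central. Among the bonds already present, the saddle point has a C7-N2 bond order of 1.11 at the transition state, a C4-N9 bond order of 1.45 and an N2-N6 bond order of 2.31. In how many stages do the bonds change? Along the path the bonds change in one stage. What motion carries the structure across the saddle point? The optimised structure has a single imaginary frequency of 449i cm-1. In that mode, of the stretching of the two forming bonds in the imaginary mode, C7-C4 makes up 60%.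

Which partner gives up electrons on the way to the saddle point? Partner A has given up 0.11 e of charge at the transition state, and partner B has taken up 0.11 e of charge at the transition state.

Energies come next: unless something else is named, an energy here is an electronic energy at ωB97M-V/def2-TZVP on geometries from B3LYP-D3(BJ)/def2-SVP in the gas phase and a barrier is counted from the separated molecules. What does it cost to bend each partner into shape? The electronic distortion energy of partner B at B3LYP-D3(BJ)/def2-SVP in the gas phase, 12.5 kcal/mol, is smaller than that of partner A, 28.5 kcal/mol. Against this cost stands an electronic interaction energy of -23.8 kcal/mol between the two distorted partners at the transition state at B3LYP-D3(BJ)/def2-SVP in the gas phase. How high is the barrier? The calculation gives a barrier that comes to 20.7 kcal/mol in electronic energy above the separated molecules at ωB97M-V/def2-TZVP//B3LYP-D3(BJ)/def2-SVP in the gas phase. Does a continuum of acetonitrile move it? At B3LYP-D3(BJ)/def2-SVP, in electronic energy, the SMD (solvation model based on density) continuum model of acetonitrile in place of the gas phase moves the barrier, counted from the separated molecules, by 0.0 kcal/mol: the two values count as about the same. Where does the step end? It closes with a reaction energy that comes to -22.0 kcal/mol in electronic energy between the separate, relaxed molecules of the two sides at ωB97M-V/def2-TZVP//B3LYP-D3(BJ)/def2-SVP in the gas phase.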